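`CO[C@@H:1]1[CH:9]=[CH:7][S:2]1>>CO/[CH:1]=[CH:9]/[CH:7]=[S:2]`

`Brc1ccc([C@@H:1]2[CH:9]=[CH:7][S:2]2)cc1>>Brc1ccc(/[CH:1]=[CH:9]/[CH:7]=[S:2])cc1`

Taken from left to right as drawn, the one reaction is a four-electron ring opening of a 2H-thiete and so is the other.

One group separates the two structures: the methoxy member carries a methoxy group on C1, where the 4-bromophenyl member carries a 4-bromophenyl group. The left-hand side of each reaction is a four-membered ring made of C1, C9, C7 and S2, with a double bond between C7 and C9 and the sulfur joined to both C1 and C7. C1 is the saturated ring carbon, with one hydrogen and the changed group on it. The right-hand side is an open chain running C1, C9, C7, S2, with the changed group at one end and sulfur at the other. In both reactions S2-C1 breaks, so the ring is gone. S2-C7 rises to a double bond. C9-C1 rises to a double bond. C7-C9 drops to a single bond. The changed group is bonded directly to C1, an atom whose bonds change: on the left-hand side C1 is the ring carbon holding S2, and on the right-hand side it is the chain end double-bonded to C9. The methoxy group is attached through its oxygen, the 4-bromophenyl group through the benzene carbon opposite the bromine.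

Neither the kind of energy nor the medium changes: each number is an electronic reaction energy in the gas phase; either member's reaction energy is a difference between the reactant and the product, each at its lowest located minimum: right-hand side less left-hand side; at neither level is a structure relaxed again: reactants and products stand as optimised at B3LYP-D3(BJ)/def2-SVP; lower means further towards the negative; at 1.0 kcal/mol or less apart, two reaction energies are too close to call.

The methoxy member has a reaction energy of -16.3 kcal/mol at B3LYP-D3(BJ)/def2-SVP, the 4-bromophenyl member one of -14.5 kcal/mol; the methoxy member's reaction energy is the lower of the two, by 1.8 kcal/mol.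

At B3LYP-D3(BJ)/def2-TZVP the methoxy member shows a reaction energy of -16.2 kcal/mol, the 4-bromophenyl member one of -14.3 kcal/mol: the methoxy member is lower in reaction energy by 1.9 kcal/mol.

Subtracting the methoxy member's reaction energy from the 4-bromophenyl member's gives the energy of a formal exchange: the 4-bromophenyl member's reaction forwards, the methoxy member's backwards.

On going from B3LYP-D3(BJ)/def2-SVP to B3LYP-D3(BJ)/def2-TZVP the reaction energy of the methoxy member shifts by +0.1 kcal/mol, the one of the 4-bromophenyl member by +0.2 kcal/mol: the difference goes from +1.8 kcal/mol to +1.9 kcal/mol, a change of 0.1 kcal/mol.

In this class, where 54 pairs of 45 reactions are counted, the median shift of a reaction energy is 0.4 kcal/mol in size, the median change of a difference 0.5 kcal/mol; eight in ten differences change by 1.2 kcal/mol or less; 40 pairs can be ranked at B3LYP-D3(BJ)/def2-SVP, and at B3LYP-D3(BJ)/def2-TZVP the ranking is unchanged in 38, reversed in none and lost, as too close, in 2; this pair was itself counted.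

In the case of one more pair from this class, take the difference at B3LYP-D3(BJ)/def2-TZVP to be its value at B3LYP-D3(BJ)/def2-SVP: within 1.2 kcal/mol of that value eight times out of ten; in 38 of the 40 ranked pairs the lower member stays the same; in this class one reaction energy alone shifts no more than a difference changes: 0.4 kcal/mol against 0.5 kcal/mol in the median; what is measured is the change of level, not the error of either level.

This pair's own difference changes by 0.1 kcal/mol between the two settings, within the rule's 1.2 kcal/mol; the ranking is the same both times: the methoxy member lies lower at B3LYP-D3(BJ)/def2-SVP and at B3LYP-D3(BJ)/def2-TZVP.

How often such an estimate holds was counted on some computed cases of the class; for further cases it may hold less often.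

B3LYP-D3(BJ)/def2-TZVP puts the reaction energies too low: on the same geometries ωB97M-V/def2-TZVP gives -10.6 kcal/mol for the methoxy member and -6.7 kcal/mol for the 4-bromophenyl member.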